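The question: in the step `CC[N+:6](=[CH2:3])[O-:2].Fc1ccccc1[C:4]#[CH:9]>>CC[N:6]1[CH2:3][C:4](c2ccccc2F)=[CH:9][O:2]1`, what forms, how high is the barrier, and what does the transition state look like?

Seeing the structures, the forecaster reasoned that the carbon end of the nitrone would be quite reactive with no substituent on it. The step drawn here, read from left to right, is a 1,3-dipolar cycloaddition of a nitrone to an alkyne. Partner A is `[CH2:3]=[N+:6]([O-:2])CC`, which bears O2, C3 and N6, and partner B is `[CH:9]#[C:4]c1ccccc1F`, which bears C4 and C9. C3 is the methylene end, double-bonded to N6, and O2 sits on N6. C4 bears the fluorinated aryl ring and C9 bears the terminal hydrogen. C3-C4 and O2-C9 are the two bonds that form, so a ring of five atoms closes. C3-N6 drops to a single bond, and the product has a double bond between C4 and C9.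

The forecaster thought that the fluorine would lower the alkyne orbitals slightly. It judged that conjugation with the aryl ring would keep the alkyne from being strongly activated. From these points the forecaster inferred a value for the barrier above the complex of the two partners.

The forecaster expected C3-C4 to form ahead of O2-C9. It reasoned that the nitrone carbon and the aryl-bearing alkyne carbon would have the best orbital match, which is probably mistaken, since an arylacetylene usually has larger frontier coefficients on its terminal carbon. It mistakenly thought that the oxygen would be the less nucleophilic terminus of the nitrone, when the oxygen is in fact the more nucleophilic one. On those premises, C3-C4 should be the shorter of the two at the saddle point, and O2-C9 should lag. The forecaster concluded that a fairly exothermic step with bonds still long at the saddle point would pass through an early transition state.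

Now the calculation, starting with the frontier orbitals. The gap from the HOMO of partner B to the LUMO of partner A at B3LYP-D3(BJ)/def2-SVP, 6.0 eV, is larger than the gap from the HOMO of partner A to the LUMO of partner B at B3LYP-D3(BJ)/def2-SVP, 4.7 eV.

The next matter is the energy. Unless something else is named, an energy here is an electronic energy at ωB97M-V/def2-TZVP on geometries from B3LYP-D3(BJ)/def2-SVP in the gas phase and a barrier is counted from the complex of the two partners. The step as a whole comes to a reaction energy of -44.5 kcal/mol between the minima at the two ends of the path, in electronic energy at ωB97M-V/def2-TZVP//B3LYP-D3(BJ)/def2-SVP in the gas phase. The way to the product leads over a barrier that comes to 17.5 kcal/mol above the complex of the two partners, in electronic energy at ωB97M-V/def2-TZVP//B3LYP-D3(BJ)/def2-SVP in the gas phase. The blind forecast of 14.0 kcal/mol for the barrier in electronic energy above the complex of the two partners at ωB97M-V/def2-TZVP//B3LYP-D3(BJ)/def2-SVP in the gas phase lies 3.5 kcal/mol under the calculated value.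

The geometry of the saddle point comes next. The optimised structure has C3-C4 measuring 2.26 Å at the transition state. The forecast of 2.20 Å for C3-C4 is 0.06 Å shorter than the calculated value and counts as a hit. For the carbon-oxygen bond, the same structure has O2-C9 measuring 2.01 Å. The forecast of 2.42 Å for O2-C9 is 0.41 Å longer than the calculated value. The guess that C3-C4 would be the shorter of the two, with O2-C9 lagging, does not hold. In the finished ring the path arrives at C3-C4 measuring 1.52 Å at the product end of the path and O2-C9 measuring 1.35 Å.

Bond orders are the second measure of the saddle point. By bond order is meant the Wiberg bond order in the IAO basis, by charge the IAO charge, at B3LYP-D3(BJ)/def2-SVP. The new bonds stand at a bond order of 0.30 for C3-C4 at the transition state and a bond order of 0.37 for O2-C9. Next to these come a bond order of 1.43 for C3-N6, a bond order of 2.42 for C4-C9 and a bond order of 1.21 for N6-O2.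

Charge moves between the molecules on the way up: partner A has given up 0.09 e of charge at the transition state, and partner B has taken up 0.09 e of charge at the transition state. On the oxygen, the path runs from O2 with a charge of -0.52 e at the reactant end of the path to O2 with a charge of -0.41 e at the transition state. On the aryl-bearing carbon, it runs from C4 with a charge of -0.05 e at the reactant end of the path to C4 with a charge of -0.11 e at the transition state.

What remains is the look of the transition state. The path has a single stage. C3-C4 has covered 31% of the way to its product bond order at the transition state, and O2-C9 has covered 33% of the way to its product bond order. O2-C9 and C3-C4 are about equally far along at the transition state, with a synchronicity of 0.97 at the transition state. The two forming bonds have made 32% of their change in bond order on average at the transition state. The blind forecast that the transition state would be early holds: this is an early transition state.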